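What happens in this step, and what do I allow for on its barrier?

Begin with the drawing, and with what sits on and next to the reacting atoms: `C[C:7]1=[C:1](c2ccccn2)[CH2:6]C[CH2:4]1>>C[C:7]1=[CH:4]C[CH:6]=[C:1]1c1ccccn1.[H][H]`. As drawn, from left to right, this step is a loss of dihydrogen from a five-membered ring (a 1,4-elimination across the ring). The reactant is a cyclopentene. Its double bond joins C7 and C1. C7 carries a methyl group, and C1 carries a pyridine ring, attached through the carbon next to the pyridine nitrogen. Each of these two alkene carbons has a methylene neighbour in the ring: C6 is bonded to C1, and C4 is bonded to C7. C6 and C4 bear only hydrogens, and an unlabelled methylene carbon links them. H6 stands on C6 and H4 on C4. The C6-H6 bond breaks, the C4-H4 bond breaks, and the H6-H4 bond forms, which gives dihydrogen. In the ring, C6-C1 rises to a double bond, C7-C4 rises to a double bond, and C1-C7 drops to a single bond. The ring of `C[C:7]1=[CH:4]C[CH:6]=[C:1]1c1ccccn1` is a cyclopentadiene, in which C4 and C6 each bear one hydrogen.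

Electronic energies in the gas phase, barriers from the reactant at its lowest located minimum; both levels on geometries from B3LYP-D3(BJ)/def2-SVP. 65.6 kcal/mol at M06-2X/def2-TZVP, 64.6 kcal/mol at ωB97M-V/def2-TZVP: this step's barrier moves by -1.0 kcal/mol between the two. In its class the 266 steps computed alike have a median move of -1.1 kcal/mol; the middle eight tenths reach from -1.7 kcal/mol to -0.9 kcal/mol: this step lies inside that span. Take what M06-2X/def2-TZVP gives for the barrier of a next step computed alike, add the class's median, and the result estimates the ωB97M-V/def2-TZVP barrier within an allowance of 0.6 kcal/mol: it held in eight of ten or more of these steps. Before anything is added, this step's two barriers stand 1.0 kcal/mol apart; the sum comes to 64.5 kcal/mol with the median, 0.1 kcal/mol away: within the allowance. The 266 steps counted include this step.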